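Bonds to make in `FC(F)(F)[C:8]([CH:6]=[C:1]=[O:3])=[O:9].C[C:10](CC(F)(F)F)=[O:4]>>C[C@:10]1(CC(F)(F)F)[O:9][C:8](C(F)(F)F)=[CH:6][C:1](=[O:3])[O:4]1`: O9-C10 and C1-O4; nothing drawn breaks outright, and every other change is a change of bond order. As drawn, from left to right, this step is a [4+2] cycloaddition of an alpha-oxoketene with a carbonyl compound to a 1,3-dioxin-4-one.

Partners, atom by atom, for my own later sanity. The alpha-oxoketene `[O:3]=[C:1]=[CH:6][C:8](=[O:9])C(F)(F)F` carries an unbranched chain O9, C8, C6, C1. O9 is doubly bonded to C8, and C8 also bears a trifluoromethyl group. C6 bears one hydrogen and links C8 to C1. C1 is the ketene carbon, doubly bonded to both C6 and O3. The carbonyl compound is the ketone `C[C:10](=[O:4])CC(F)(F)F`: C10 is doubly bonded to O4 and bears a methyl group and a methylene group that carries a second trifluoromethyl group.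

Keep the ends straight: O9 of the ketoketene chain bonds to the ketone carbon C10, and the ketone oxygen O4 bonds to the ketene carbon C1. Inside the chain, C8-C6 rises to a double bond, while O9-C8 and C6-C1 each drop to a single bond. In the ketone, C10-O4 drops to a single bond. O3-C1 is drawn double on both sides of the arrow.

What is new in `C[C@@:10]1(CC(F)(F)F)[O:4][C:1](=[O:3])[CH:6]=[C:8](C(F)(F)F)[O:9]1` is a ring of six atoms: O9, C8, C6, C1, O4 and C10, with the ring double bond between C8 and C6. C10 now bears two ring oxygens beside its methyl and methylene groups, and it is drawn as a stereocentre.

Gas phase, electronic energies, barriers from the complex of the two partners; the geometries come from B3LYP-D3(BJ)/def2-SVP. The two molecules first bind to a complex that lies 8.8 kcal/mol below them at B3LYP-D3(BJ)/def2-SVP; the saddle point lies above that complex and 4.1 kcal/mol below the separated molecules: hence the barriers here count from the complex. The depth of the complex is no sharp number here: in a double-zeta basis close partners borrow each other's basis functions, and that lowers both the complex and the transition state by a few kcal/mol against the separated molecules. This step's barrier reads 4.7 kcal/mol at B3LYP-D3(BJ)/def2-SVP and 8.2 kcal/mol at ωB97M-V/def2-TZVP, a move by +3.5 kcal/mol. For that change the class's median is +3.2 kcal/mol over 248 steps computed alike; eight of ten lie between +2.1 kcal/mol and +3.8 kcal/mol; this step lies inside that span. Add the class's median to a barrier at B3LYP-D3(BJ)/def2-SVP: in eight of ten or more of these steps the sum lay within 1.1 kcal/mol of the barrier at ωB97M-V/def2-TZVP; on a next step of the class allow for as much. For this step the sum is 7.9 kcal/mol and the barrier at ωB97M-V/def2-TZVP 8.2 kcal/mol: 0.3 kcal/mol apart, within the allowance; with nothing added the two barriers lie 3.5 kcal/mol apart; this step is itself among the 248 steps counted.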